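`CC(C)/[CH:5]=[S+:4]/[O-:6].c1ccc([C:9]#[CH:7])nc1>>CC(C)[C@H:5]1[S:4][O:6][CH:7]=[C:9]1c1ccccn1`

`CC(C)/[CH:5]=[S+:4]/[O-:6].Fc1c(F)c(F)c([C:9]#[CH:7])c(F)c1F>>CC(C)[C@H:5]1[S:4][O:6][CH:7]=[C:9]1c1c(F)c(F)c(F)c(F)c1F`

The pair shown is made of two reactions of a single class: from left to right as drawn, a 1,3-dipolar cycloaddition of a sulfine (a thiocarbonyl oxide) to an alkyne each time.

The single change between the two reactions is the group on C9: a 2-pyridyl group in the 2-pyridyl member, a pentafluorophenyl group in the pentafluorophenyl member. On the left-hand side of each reaction stand two molecules. One is the same sulfine in both, with an isopropyl group and a hydrogen on C5, C5 doubly bonded to S4, and S4 bonded to O6; S4 carries a formal positive charge and O6 a formal negative one. The other is a terminal alkyne, with a hydrogen on C7 and the varied group on C9, the two carbons joined by a triple bond. The right-hand side holds one molecule, built on a five-membered ring of C5, S4, O6, C7 and C9. Two bonds are new, C5-C9 and O6-C7. C5-S4 drops to a single bond, C9-C7 is a double bond on this side, and the two formal charges are gone. Every connection between atoms drawn on the left-hand side remains on the right-hand side. The varied group sits directly on C9, one of the atoms whose bonds change: on an alkyne carbon on the left, on a ring carbon bearing the new bond to C5 on the right. In the 2-pyridyl member the ring nitrogen stands next to the carbon attached to C9; in the pentafluorophenyl member a fluorine occupies each of the other five ring carbons.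

A reaction energy is, for both members, the difference between the separate, relaxed molecules of the two sides, left-hand side subtracted from right-hand side; reactants and products keep their gas-phase structures, and the solvent model is applied to these in a single-point calculation; lower means more negative or less positive, and a lower member is named only where the two differ by more than 1.0 kcal/mol; the reaction energies compared are electronic ones, from the single level B3LYP-D3(BJ)/def2-SVP.

The 2-pyridyl member's reaction energy in the gas phase amounts to -71.2 kcal/mol, the pentafluorophenyl member's to -68.7 kcal/mol: a difference of 2.5 kcal/mol, and the 2-pyridyl member lies lower.

For the reaction energy in a conductor-like polarizable continuum model of toluene the calculation returns -67.9 kcal/mol for the 2-pyridyl member and -65.9 kcal/mol for the pentafluorophenyl member; the 2-pyridyl member's reaction energy is the lower of the two, by 2.0 kcal/mol.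

The difference, the pentafluorophenyl member's reaction energy less the 2-pyridyl member's, is itself a reaction energy: that of a formal exchange, the pentafluorophenyl member's reaction run forwards and the 2-pyridyl member's run backwards.

From the gas phase to the conductor-like model of toluene, +3.3 kcal/mol is the shift of the 2-pyridyl member's reaction energy and +2.8 kcal/mol that of the pentafluorophenyl member's; the difference reads +2.5 kcal/mol in the gas phase and +2.0 kcal/mol in the conductor-like model of toluene and so changes by 0.5 kcal/mol.

The count for this class covers 566 pairs built from 461 reactions: signs aside, the median is 2.5 kcal/mol for a reaction energy's shift and 0.3 kcal/mol for a difference's change, and 0.5 kcal/mol bounds the change in eight pairs out of ten; a lower member can be named in the gas phase in 435 pairs: in the conductor-like model of toluene the same member is lower in 422, the other in none, and the call is too close in 13; this pair was itself counted.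

Given a further pair from this class, take the difference as it stands in the gas phase and use that value in the conductor-like model of toluene: eight pairs out of ten stay within 0.5 kcal/mol; in 422 of the 435 ranked pairs the lower member stays the same; one reaction energy alone shifts by 2.5 kcal/mol in the median, at least double the 0.3 kcal/mol of a difference; the counts compare one setting with the other and give no verdict on the continuum model.

This pair's own difference changes by 0.5 kcal/mol between the two settings, within the rule's 0.5 kcal/mol; in the gas phase as in the conductor-like model of toluene, the lower reaction energy belongs to the 2-pyridyl member.

How often such an estimate holds was counted on some computed cases of the class; for further cases it may hold less often.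

A basis as small as def2-SVP describes oxidised sulfur poorly. With the geometries unchanged, a better level, ωB97M-V/def2-TZVP, gives gas-phase reaction energies of -56.6 kcal/mol for the 2-pyridyl member and -54.8 kcal/mol for the pentafluorophenyl member.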